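`C1CCC([C@H:6]([C:8](=[O:1])[N:9]2[C@H:4]([C:11](=O)[NH:7]CC(C)C)[CH2:3]C[CH2:10]2)[NH2:2])CC1`

Start with what flanks C8-N9. On the nitrogen end, N9 sits in a five-membered ring, and its two ring neighbours are C10, a plain methylene, and C4, which carries a second amide: C4-C11, a carbonyl on C11, then N7 with its hydrogen H7 and an isobutyl tail. On the carbon end, C8 holds the carbonyl oxygen O1 and the carbon C6, and C6 bears a cyclohexyl ring and a free amine at N2. The whole molecule: `C1CCC([C@H:6]([C:8](=[O:1])[N:9]2[C@H:4]([C:11](=O)[NH:7]CC(C)C)[CH2:3]C[CH2:10]2)[NH2:2])CC1`.

The step is a turn about the bond from carbon to nitrogen of a tertiary amide. The drawing fixes the bonds and leaves the motion open. The neural network potential OrbMol v2 gave both energies and geometries.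

Notes to self, then. Which of C10 and C4 ends up facing O1? Does C8-N9 stretch on the way, and does N9 stay in the plane of its three neighbours? Does H7 on the second amide come anywhere near O1? Do the groups on C4 and C6 sit still while the bond turns? And what does the whole motion cost?

Take the ring first. C10 and C4 trade places: C10 is on the side of O1 before the turn, C4 after the turn. The torsion O1-C8-N9-C10 is about 5° before the turn, 67° in the transition structure and about 180° after the turn. The dihedral angle O1-C8-N9-C4 is about -165° before the turn, -55° in the transition structure and about 10° after the turn. At the transition state C10 and C4 straddle the carbonyl plane and lean toward O1.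

Now the amide core. C8-N9 moves from 1.36 Å through 1.44 Å in the transition structure to 1.35 Å. C8-O1 stands at 1.21 Å at the transition state, against 1.22 Å before the turn and 1.23 Å after the turn. At the saddle point the total of the bond angles around N9 comes to about 335°; it is 359° before the turn and 359° after the turn.

On to the neighbours. C8-C6 turns as well on the way. The torsion N9-C8-C6-N2 goes from about -115° before the turn to -165° in the transition structure and to about 60° after the turn. The group joined through C11-C4 turns as well. The torsion angle N7-C11-C4-C3 moves from about -100° through -154° at the saddle point to about -170°. One contact is left to read. Before the turn H7···O1 is 5.6 Å, at the saddle point 3.4 Å, after the turn 2.0 Å.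

Time for the bill. The potential was built to copy ωB97M-V with def2-TZVPD. One convention goes at the top of the page. The zero is the starting form, in gas-phase electronic energy, unless said otherwise. The path takes a climb of 15.9 kcal/mol in electronic energy to the saddle point and a free energy barrier of 15.2 kcal/mol at 298 K (low modes after Grimme). The path was followed from a single starting conformer. The end lies 1.5 kcal/mol above the start in electronic energy. The table also lists 14.4 kcal/mol in electronic energy for the reverse step. In free energy at 298 K the end lies at 2.1 kcal/mol against the start. One last entry for the file. Only one of the two paths over the top was followed.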